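`[RhH:3]<-1(<-[C-:4]#[O+])(<-[C-]#[O+])(<-[CH2:1]=[CH:5]1[C@H](OC/C=C/c1ccc(O)cc1)c1ccc(O)cc1)<-[P](C(C)C)(C(C)C)C(C)C>>[Rh:3](<-[P](C(C)C)(C(C)C)C(C)C)(<-[C-]#[O+])([C@@H:5]([C@H](OC/C=C/c1ccc(O)cc1)c1ccc(O)cc1)[CH3:1])<-[C-:4]#[O+]` I start at the far phenol ring, its hydroxyl opposite the chain. I walk along the chain alkene, through a methylene, to the ether oxygen. Next comes a stereocentre that carries a second phenol ring. Its neighbour is C5, and C5 is joined to C1, the end carbon. Both hold Rh3 side-on. H3 sits on Rh3 as well. In the starting complex Rh3 holds triisopropylphosphine and two carbon monoxide ligands. What happens here is a hydride shift from rhodium to the end carbon of a bound alkene. As drawn, C1-H3 forms, and Rh3-H3 and Rh3-C1 break. The neural network potential OrbMol v2 provided the geometries and energies. The alkene starts turned across the bond from Rh3 to H3 and must line up on the way.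

A blind forecaster had seen the kind of step, the drawing and a short note on the start, and no number. It judged the metal crowded and the alkene out of line with the hydride, and it charged part of the barrier to the turning, which it mistakenly thought the back-bonding of the carbonyls resisted, when it is the metal's back-bonding into the alkene that does so. It took the carbonyls to leave the metal fairly electron-poor and the hydride only moderately hydridic, while the phosphine donated strongly and pushed outward. Relief of crowding helped, it reasoned, but the metal had to land on the inner carbon, which carried the large benzylic ether and became a hindered secondary alkyl beside the phosphine, and that raised the saddle point against the linear route. It pictured the product as a roughly square-planar alkyl, perhaps with a weak contact from the new methyl or the ether oxygen, and it weighed the strong new carbon-hydrogen bond against the lost alkene bonding, the lost coordination site and a weak alkyl-metal bond, which left the energy almost level and slightly uphill. At the transition state it saw the hydrogen still mostly on the metal, with the metal-hydrogen bond little stretched and the new carbon-hydrogen contact still long.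

OrbMol v2 imitates ωB97M-V/def2-TZVPD, and a small network trained at this level on like steps corrected the electronic energies. I turn to the energies. Counting starts at the starting minimum, with gas-phase electronic energy. I find a 14.6 kcal/mol barrier. The barrier is that of one initial conformer. The guess of 13.0 kcal/mol for the barrier lay 1.6 kcal/mol too low. I read 18.8 kcal/mol for the reverse step. The end lies 4.2 kcal/mol below the start. On the end minus the start the forecaster offered 1.0 kcal/mol, which is 5.2 kcal/mol too high. The electronic energies hold no zero-point energy, while a hydrogen moves in this step. Forms with the ligands rearranged were not computed.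

Now I check the geometry. At the top of the barrier C1-H3 is 1.56 Å, in the final form 1.09 Å. For C1-H3 at the saddle point the guess stood at 1.70 Å, 0.14 Å too long. Rh3-H3 is 1.55 Å in the starting form and 1.63 Å at the top of the barrier. For Rh3-H3 in the transition state the forecast came to 1.66 Å, 0.03 Å too long. At the top of the barrier Rh3-C1 stands at 2.23 Å. At the top of the barrier Rh3-C5 reads 2.14 Å. C5-C1 is 1.39 Å in the starting form, 1.43 Å at the top of the barrier and 1.54 Å in the final form. The angle Rh3-H3-C1 measures 89° at the top of the barrier. The angle C5-Rh3-H3 is 75° at the top of the barrier. Rh3-C4 is 1.92 Å in the starting form, 1.89 Å at the top of the barrier and 1.89 Å in the final form.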